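In `CC(C)C[CH2:5][CH2:1][O:7][CH:4]=[O:8]>>CC(C)C[CH:5]=[CH2:1].[O:7]=[CH:4][OH:8]` the bonds to be made and broken are these: H5-O8 forms, H5-C5 breaks and C1-O7 breaks. As drawn, from left to right, this step is an ester pyrolysis (syn elimination of an acid from a carboxylic or carbonic ester). The left side is one molecule, the formate ester `CC(C)C[CH2:5][CH2:1][O:7][CH:4]=[O:8]`: O7 links C1 of the chain to the formyl carbon C4, and O8 is the carbonyl oxygen on C4. The right side is two molecules, the terminal alkene `[CH2:1]=[CH:5]CC(C)C` and formic acid `[O:7]=[CH:4][OH:8]`. H5 passes from C5 to O8. C5-C1 rises to a double bond, the alkene of the product. O7-C4 rises to a double bond and C4-O8 drops to a single bond. In the acid, O7 is the carbonyl oxygen and O8 the hydroxyl oxygen. At the transition state H5, C5, C1, O7, C4 and O8 form a ring of six atoms. C1 carries two further hydrogens, C4 one, and C5 a second hydrogen and an isobutyl group. One set of geometries, optimised at B3LYP-D3(BJ)/def2-SVP, serves both levels; the comparison is of electronic energies in the gas phase; by reaction energy is meant the difference between the separate, relaxed molecules of the two sides. This step's reaction energy is 20.2 kcal/mol at B3LYP-D3(BJ)/def2-SVP and 17.3 kcal/mol at ωB97M-V/def2-TZVP: a shift of -2.9 kcal/mol. In this class, with 220 steps counted, the same change of level shifts the reaction energy by -2.0 kcal/mol in the median, by -3.3 kcal/mol to -0.9 kcal/mol in eight of ten; this step, one of those counted, lies inside that span. On a further step of the class, its reaction energy at B3LYP-D3(BJ)/def2-SVP less 2.0 kcal/mol stands for the one at ωB97M-V/def2-TZVP, with a margin of 1.3 kcal/mol, that span's farthest reach from its median; it is the shift's spread that the margin measures: how near either level comes to the true value is another matter. On this step: 20.2 kcal/mol less 2.0 kcal/mol gives 18.2 kcal/mol, where ωB97M-V/def2-TZVP gives 17.3 kcal/mol, 0.9 kcal/mol away, inside the margin.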